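Reading the drawings first. The imide partner `O=C1[CH:1]=[CH:2]C(=O)N1C1CC1` is the same in both reactions: a five-membered ring with a cyclopropyl group on nitrogen and a carbonyl group next to each of C1 and C2. The diene changes. The fluoro member starts from `[CH2:9]=[CH:6][C:5](=[CH2:7])F`, the methyl member from `[CH2:9]=[CH:6][C:5](=[CH2:7])C`, and the one difference is the group on C5. Two bonds form, C9-C1 and C7-C2. C5 forms neither of them, but it stands right next to C7, one end of the diene, and it is bonded to C6 on the other side. The group stays on C5, and C6-C5 rises to a double bond in the product, while C9-C6, C5-C7 and C1-C2 drop to single bonds.

The forecaster reasoned that methyl would donate electron density into the diene and raise its occupied orbital. That should narrow the gap to the empty orbital of the imide partner. Fluorine would give some density back through its lone pairs, but its inductive pull should drain the whole conjugated system. The forecaster concluded that the methyl diene would reach the transition state more easily than the fluoro diene. The forecaster guessed a size for the gap between the two barriers as well.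

Energies are given in electronic energy at ωB97M-V/def2-TZVP//B3LYP-D3(BJ)/def2-SVP in the gas phase, unless something else is named, and a barrier is counted from the separated molecules. The blind forecast that the methyl member would have the lower barrier holds: the barrier in electronic energy above the separated molecules at ωB97M-V/def2-TZVP//B3LYP-D3(BJ)/def2-SVP in the gas phase for the fluoro member, 13.1 kcal/mol, is higher than that for the methyl member, 10.5 kcal/mol. On the size of the gap, the blind forecast of 1.5 kcal/mol for the gap by which the methyl member would lie below the other, both barriers taken in electronic energy above the separated molecules at ωB97M-V/def2-TZVP//B3LYP-D3(BJ)/def2-SVP in the gas phase, came out 1.1 kcal/mol too small, which counts as a hit. In the calculation, the barrier in electronic energy above the separated molecules at ωB97M-V/def2-TZVP//B3LYP-D3(BJ)/def2-SVP in the gas phase of the fluoro member lies 2.6 kcal/mol above that of the methyl member.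

Now the transition states. Both are endo, with the reacting atoms in a ring of six atoms. The bond orders are of Wiberg's kind, in the IAO basis, at B3LYP-D3(BJ)/def2-SVP. C7 is the diene end beside the changed group, and the next bond to ask about is C7-C2, then C9-C1 at the other diene end. In the optimised structure, C9-C1 at the transition state of the methyl member, 2.31 Å, is longer than C7-C2, 2.26 Å. C7-C2 and C9-C1 are about equally far along at the transition state of the methyl member. Turning to fluorine on C5, at the transition state of the fluoro member, C7-C2 and C9-C1 are about equally far along. Across the pair, the two members are about the same in the C9-C1 distance, the C7-C2 distance, the mean share of their change in bond order that the two forming bonds have made and the synchronicity, all at the transition state. As for where on the path the saddle point falls, the transition state is early in both members.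

Where the step ends: each reaction closes a new six-membered ring on the imide. The reaction energy in electronic energy between the separate, relaxed molecules of the two sides at ωB97M-V/def2-TZVP//B3LYP-D3(BJ)/def2-SVP in the gas phase for the fluoro member, -50.2 kcal/mol, is higher than that for the methyl member, -52.3 kcal/mol. A final look at the two barriers: the barrier in electronic energy above the separated molecules at B3LYP-D3(BJ)/def2-SVP in the gas phase for the methyl member, 3.3 kcal/mol, is lower than that for the fluoro member, 5.6 kcal/mol.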